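Right, everyone, let's begin at the reactant end of the path, with the two molecules as they stand on the left of this scheme, every bond still as drawn there: `CC(C(C)C)=[C:3]=[O:7].CO[C:8](C)=[C:2]=O>>CO[C@@:8]1(C)/[C:3](=C(/C)C(C)C)[O:7][C:2]1=O`. As drawn, from left to right, this step is a [2+2] cycloaddition of two ketenes to a 4-alkylidene beta-lactone (the diketene type).

Take the two partners one at a time. Here is the one that brings C3 and O7: `CC(=[C:3]=[O:7])C(C)C`. C3 is its central carbon, with a double bond to O7 and a double bond to the carbon that carries the methyl and the isopropyl group. Now the other one: `CO[C:8](C)=[C:2]=O`. There C2 is the central carbon, with a double bond to its own oxygen and a double bond to C8, and C8 carries the methoxy group and a methyl group.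

What has to happen to get from left to right? Look at the product: `CO[C@:8]1(C)[C:2](=O)[O:7]/[C:3]1=C(\C)C(C)C`. You will find C8 bonded to C3 and C2 bonded to O7. So two bonds form, C8-C3 and C2-O7. C8-C2 drops to a single bond, and C3-O7 drops to a single bond. What stays? The methoxy and methyl groups stay on C8, C2 keeps its carbonyl oxygen, and C3 keeps its double bond to the carbon with the methyl and isopropyl groups. The product as drawn holds a four-membered ring, made of three carbons and one oxygen.

That leaves you with some open questions. How many stages does the path have? Where on it does the transition state lie? How high is the barrier? And what do the two new bonds look like as you walk along?

A word on conventions: what follows is electronic energy at B3LYP-D3(BJ)/def2-SVP in the gas phase wherever nothing else is named, with each barrier counted from the complex of the two partners. One more: the bond orders are of Wiberg's kind, in the IAO basis.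

Now walk along the path, and keep your eye on the two pairs of atoms that have to join, C8 with C3 and C2 with O7. 25% into the stretch of the path in which the bonds change, the electronic energy at B3LYP-D3(BJ)/def2-SVP in the gas phase stands at 19.6 kcal/mol above the complex of the two partners; C8-C3 is 2.19 Å long (bond order 0.26), C2-O7 is 2.22 Å long (0.15).

So where is the transition state? The transition state lies at 28% of the stretch of the path in which the bonds change. Judged by how far the bond changes have come, the transition state is early. And how high is it? The calculation finds a barrier in electronic energy above the complex of the two partners at B3LYP-D3(BJ)/def2-SVP in the gas phase that comes to 19.8 kcal/mol, with a barrier in electronic energy above the complex of the two partners at ωB97M-V/def2-TZVP//B3LYP-D3(BJ)/def2-SVP in the gas phase that comes to 20.7 kcal/mol beside it. How many stages, then? The path has a single stage.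

Next, go on past the saddle point and look at the same two pairs of atoms again, now inside the ring that is taking shape. 76% into the stretch of the path in which the bonds change, the electronic energy at B3LYP-D3(BJ)/def2-SVP in the gas phase stands at 13.3 kcal/mol below the complex of the two partners; C8-C3 is 1.62 Å long (bond order 0.85), C2-O7 is 1.50 Å long (0.83). Mind you, at 76% of that stretch the path is not yet at its end: the energy there lies 23.7 kcal/mol above the minimum at the product end of the path. For the step, the calculation gives a reaction energy in electronic energy between the minima at the two ends of the path at B3LYP-D3(BJ)/def2-SVP in the gas phase that comes to -37.0 kcal/mol.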